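`c1ccc([C:9]#[N+:6][S-:1])cc1.COC(OC)[C:3]#[CH:5]`

What does the road from these two molecules to the ring look like, and how high is its barrier?

Let us begin with the bonds that have to be made: C9-C3 and S1-C5, in the reaction `c1ccc([C:9]#[N+:6][S-:1])cc1.COC(OC)[C:3]#[CH:5]>>COC(OC)[c:3]1[c:9](-c2ccccc2)[n:6][s:1][cH:5]1`. Those two bonds form, and no bond is drawn as breaking. C9 and S1 belong to one molecule, C3 and C5 to the other, so each new bond joins the two molecules.

Take the left side atom by atom. In `c1ccc([C:9]#[N+:6][S-:1])cc1` the phenyl ring hangs on C9, C9 is triply bonded to N6, and N6 is joined to S1; N6 carries the positive formal charge and S1 the negative one. In `COC(OC)[C:3]#[CH:5]` C3 and C5 share a triple bond; C3 bears a carbon with two methoxy groups, and C5 bears a hydrogen.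

Now the right side. The molecule `COC(OC)[c:3]1[cH:5][s:1][n:6][c:9]1-c1ccccc1` holds a five-membered ring. Going round it one meets C3, C9, N6, S1 and C5, and C5 is joined back to C3. The phenyl ring stays on C9, and the carbon with the two methoxy groups stays on C3. C9-N6 and C3-C5 are both drawn triple on the left and stand inside the ring on the right. The right side is drawn with no formal charges.

The step drawn here, read from left to right, is a 1,3-dipolar cycloaddition of a nitrile sulfide to an alkyne.

Three things are open along the path: where the transition state lies, how high it stands, and how far the forming bonds have come there. We need two conventions for the walk. Unless something else is named, barriers are counted from the complex of the two partners and given in electronic energy, in the gas phase, at B3LYP-D3(BJ)/def2-SVP. By bond order is meant the Wiberg bond order in the IAO basis, by charge the IAO charge.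

Walk from the reactant end, and watch the pairs C9 with C3 and S1 with C5: at 2% of the stretch of the path in which the bonds change, the electronic energy at B3LYP-D3(BJ)/def2-SVP in the gas phase is 9.6 kcal/mol above the complex of the two partners, with C9-C3 at 2.66 Å (bond order 0.06), S1-C5 at 2.85 Å (0.09).

Where does the transition state lie? The transition state lies at 25% of the stretch of the path in which the bonds change.

How high does it stand? In the calculation the climb to it comes to a barrier of 13.5 kcal/mol in electronic energy above the complex of the two partners at B3LYP-D3(BJ)/def2-SVP in the gas phase. Next to that figure stands a barrier of 15.7 kcal/mol in electronic energy above the complex of the two partners at ωB97M-V/def2-TZVP//B3LYP-D3(BJ)/def2-SVP in the gas phase.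

How far have the two forming bonds come at that point? The two forming bonds have made 20% of their change in bond order at the transition state, on average: by that measure (under 40% early, over 60% late) it is early; where it lies on the way, in per cent of the stretch, is another measure.

Along the path the bonds change in one stage.

Now return to the same two pairs of atoms, C9 with C3 and S1 with C5: at 98% of the stretch of the path in which the bonds change, the electronic energy at B3LYP-D3(BJ)/def2-SVP in the gas phase is 55.3 kcal/mol below the complex of the two partners, with C9-C3 at 1.48 Å (bond order 1.15), S1-C5 at 1.86 Å (1.12).

At 98% of that stretch the path is not yet at its end: the energy there lies 16.0 kcal/mol above the minimum at the product end of the path. The calculation gives a reaction energy of -71.3 kcal/mol in electronic energy between the minima at the two ends of the path at B3LYP-D3(BJ)/def2-SVP in the gas phase. With the geometries unchanged, a better level, ωB97M-V/def2-TZVP, gives this step a reaction energy of -79.5 kcal/mol.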